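`OC(=O)c1[c:6]([C:7](=[O:5])[NH:3][c:4]2ccs[c:2]2C(=O)C)cccc1`

A: The molecule has a thiophene ring and a benzene ring, joined by an amide chain: thiophene carbon C4 is bonded to N3, N3 to the carbonyl carbon C7, and C7 to benzene carbon C6. Here it is: `OC(=O)c1[c:6]([C:7](=[O:5])[NH:3][c:4]2ccs[c:2]2C(=O)C)cccc1`

B: What else hangs on those rings?

A: An acetyl group sits on C2, next to C4 on the thiophene, and a carboxylic acid sits on the benzene ring, next to C6. The origin of both geometries and energies is a neural network potential named OrbMol v2.

B: Then tell me what moves, and what sits around it.

A: What happens here is a rotation around the bond from carbon to nitrogen in an N-aryl amide. C7 carries O5 and the benzene ring, while N3 carries H3 and the thiophene.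

B: The drawing leaves the path open. Which neighbour holds the side of O5 at each stage?

A: The side of O5 is held by C4 before the turn and by H3 after the turn. At the transition state both groups on N3 lean toward O5, one on each face of the carbonyl plane. The torsion O5-C7-N3-H3 runs from about 180° before the turn to 75° in the transition structure and to about 10° after the turn. At the transition state the dihedral angle O5-C7-N3-C4 comes to -69°; it is about 0° before the turn and about -170° after the turn.

B: Does the amide bond stretch on the way, and does N3 stay flat?

A: C7-N3 passes from 1.37 Å before the turn to 1.43 Å at the saddle and to 1.37 Å after the turn. The sum of the three bond angles at N3 goes from 360° before the turn to about 350° at the saddle point and to 360° after the turn. OrbMol v2 was fitted to ωB97M-V/def2-TZVPD.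

B: Do the neighbouring bonds take part, the link to the benzene ring and the link to the thiophene?

A: C7-C6 comes to 1.49 Å at the saddle point, against 1.51 Å before the turn and 1.50 Å after the turn. Before the turn the twist about C4-N3 (zero when flat) is about 0°, at the transition state about 20°, after the turn about 20°.

B: How tall is the barrier, and where does the step end?

A: Values are gas-phase electronic energy, counted from the starting form. The turn takes a climb of 15.5 kcal/mol to the saddle point. One starting conformer lies behind the barrier. The step ends 3.9 kcal/mol above its start, and the end form faces a barrier of 11.6 kcal/mol for the way back.

B: Which route over the top do these numbers cover?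

A: Only one of the two paths over the top was computed.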